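Notes to self on the cycloaddition `o1[cH:4][cH:8][cH:7][cH:2]1.COC(=O)[C:1](Cl)=[CH2:9]>>COC(=O)[C@@:1]1(Cl)[C@@H:2]2O[C@@H:4]([CH:8]=[CH:7]2)[CH2:9]1`. Start with what sits where. In `o1[cH:4][cH:8][cH:7][cH:2]1` the ring oxygen is bonded to both C4 and C2, and C8 and C7 are the two inner carbons of the diene unit. In `COC(=O)[C:1](Cl)=[CH2:9]` C1 carries the chlorine and the methyl ester group, while C9 is a plain methylene end. So one terminus of the alkene bears both substituents and the other bears only hydrogens.

Bond bookkeeping from the drawings: C4-C9 forms and C2-C1 forms. C4-C8 drops to a single bond, C7-C2 drops to a single bond, and C9-C1 drops to a single bond. C8-C7 rises to a double bond. The product `COC(=O)[C@@:1]1(Cl)[C@@H:2]2O[C@@H:4]([CH:8]=[CH:7]2)[CH2:9]1` is an oxygen-bridged bicycle in which C1 has become a quaternary stereocentre holding chlorine and ester.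

At the saddle point the reacting atoms C1, C2, C7, C8, C4 and C9 make a ring of six atoms; this is the endo approach, with the ester carbonyl group s-cis to the C9-C1 double bond. The saddle point and the minima on both sides were optimised at B3LYP-D3(BJ)/def2-SVP, and every other level named below is a single point on those geometries.

Convention for what comes next: the level is B3LYP-D3(BJ)/def2-SVP in the gas phase and the energies are given in electronic energy, unless something else is named; a barrier is counted from the separated molecules.

How high is the barrier at the geometry's own level, and where does the product end up? The optimised structures yield a barrier of 14.3 kcal/mol in electronic energy above the separated molecules at B3LYP-D3(BJ)/def2-SVP in the gas phase. For the whole step the same structures yield a reaction energy of -9.6 kcal/mol in electronic energy between the separate, relaxed molecules of the two sides at B3LYP-D3(BJ)/def2-SVP in the gas phase.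

What remains once the dispersion term is left out? That single point has a barrier of 23.4 kcal/mol in electronic energy above the separated molecules at B3LYP/def2-SVP//B3LYP-D3(BJ)/def2-SVP in the gas phase, along with a reaction energy of -0.7 kcal/mol in electronic energy between the separate, relaxed molecules of the two sides at B3LYP/def2-SVP//B3LYP-D3(BJ)/def2-SVP in the gas phase. Worth writing down separately: at B3LYP-D3(BJ)/def2-SVP, in electronic energy, the D3(BJ) dispersion term lowers the barrier, counted from the separated molecules, by 9.1 kcal/mol.

Now the two remaining levels, one basis set after the other. What does each say for this saddle point? One comes out with a barrier of 14.8 kcal/mol in electronic energy above the separated molecules at M06-2X/6-31G(d)//B3LYP-D3(BJ)/def2-SVP in the gas phase, and with a reaction energy of -15.8 kcal/mol in electronic energy between the separate, relaxed molecules of the two sides at M06-2X/6-31G(d)//B3LYP-D3(BJ)/def2-SVP in the gas phase. As for the shift, in electronic energy in the gas phase, the change from B3LYP-D3(BJ)/def2-SVP to M06-2X/6-31G(d)//B3LYP-D3(BJ)/def2-SVP moves the barrier, counted from the separated molecules, by 0.5 kcal/mol, which counts as about the same. The other level has a barrier of 16.1 kcal/mol in electronic energy above the separated molecules at M06-2X/6-311+G(d,p)//B3LYP-D3(BJ)/def2-SVP in the gas phase, and a reaction energy of -13.7 kcal/mol in electronic energy between the separate, relaxed molecules of the two sides at M06-2X/6-311+G(d,p)//B3LYP-D3(BJ)/def2-SVP in the gas phase. For my records, in electronic energy in the gas phase, the change from B3LYP-D3(BJ)/def2-SVP to M06-2X/6-311+G(d,p)//B3LYP-D3(BJ)/def2-SVP raises the barrier, counted from the separated molecules, by 1.8 kcal/mol.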